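Seeing the two structures, the forecaster pictured a three-atom chain of carbon, sulfur and oxygen adding across a triple bond. Put the same structures in front of you: `C1CCC(/[CH:9]=[S+:5]/[O-:4])C1.CC(=O)[C:6]#[CH:1]>>CC(=O)[C:6]1=[CH:1][C@@H:9](C2CCCC2)[S:5][O:4]1`.

As drawn, from left to right, this step is a 1,3-dipolar cycloaddition of a sulfine (a thiocarbonyl oxide) to an alkyne.

Partner A is `[O-:4]/[S+:5]=[CH:9]/C1CCCC1`, which bears O4, S5 and C9, and partner B is `[CH:1]#[C:6]C(C)=O`, which bears C1 and C6.

What can you read off before any calculation? In partner A, S5 stands between C9 and O4, and C9 carries a cyclopentyl ring and one hydrogen. In partner B, C1 is the terminal alkyne carbon with its hydrogen, and C6 carries the acetyl group. Which bonds have to form? C9-C1 forms and O4-C6 forms, so a five-membered ring closes with S5 and O4 side by side. The new ring runs through C1, C9, S5, O4 and C6, and C9-S5 drops to a single bond while C1-C6 drops to a double bond.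

Now, which end should bond more readily? The forecaster reasoned that the acetyl group on C6 would leave C1 as the electrophilic end of the triple bond. It expected C9 to be the nucleophilic end of the sulfine. So C9-C1 was expected to be the shorter of the two forming bonds at the transition state. O4 was thought to be the less nucleophilic terminus, and the forecaster judged that the acetyl-bearing C6 would hold O4-C6 back as well.

How high should the climb be? The forecaster argued that conjugation with the acetyl group would pull down the empty orbital of the alkyne. It thought the sulfine a reactive partner, and it concluded that these two points would keep the barrier down.

And the look of the transition state? The forecaster reasoned that trading pi bonds for sigma bonds and a ring would release energy and shift the saddle point toward the reactants. It concluded all the same that the forming bonds would be short enough for a central transition state.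

So much for the structures alone. What does the calculation do with them? At the transition state the reacting atoms form a ring of five atoms, and you can go straight to its two new contacts. Take the carbon-carbon contact: the optimised saddle point has C9-C1 measuring 2.08 Å at the transition state. The forecast of 2.15 Å for C9-C1 is 0.07 Å longer than the calculated value and counts as a hit. Next comes the carbon-oxygen contact, where the structure shows O4-C6 measuring 2.41 Å. The forecast of 2.55 Å for O4-C6 is 0.14 Å longer than the calculated value and counts as a hit. What do these contacts become? The closed ring carries C9-C1 measuring 1.51 Å at the product end of the path and O4-C6 measuring 1.36 Å.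

Now the energy. Energies are given in electronic energy at ωB97M-V/def2-TZVP//B3LYP-D3(BJ)/def2-SVP in the gas phase, unless something else is named, and a barrier is counted from the separated molecules. In the calculation, the barrier in electronic energy above the separated molecules in the gas phase, always with the saddle point and the minima on both sides as optimised at B3LYP-D3(BJ)/def2-SVP, comes to 5.9 kcal/mol at B3LYP-D3(BJ)/def2-SVP, 12.9 kcal/mol at M06-2X/6-311+G(d,p), 15.2 kcal/mol at ωB97X-D/6-311+G(d,p), 20.0 kcal/mol at ωB97X-D/def2-TZVP and 17.8 kcal/mol at ωB97M-V/def2-TZVP. The blind forecast of 17.0 kcal/mol for the barrier in electronic energy above the separated molecules at ωB97M-V/def2-TZVP//B3LYP-D3(BJ)/def2-SVP in the gas phase lies 0.8 kcal/mol under the calculated value and counts as a hit.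

Ask next what the partners pay to reach that geometry. The electronic distortion energy of partner A at B3LYP-D3(BJ)/def2-SVP in the gas phase, 12.9 kcal/mol, is larger than that of partner B, 8.0 kcal/mol. Once distorted, the two feel each other, and the calculation gives an electronic interaction energy of -14.9 kcal/mol between the two distorted partners at the transition state at B3LYP-D3(BJ)/def2-SVP in the gas phase. Which frontier pairing lies closer? The gap from the HOMO of partner B to the LUMO of partner A at B3LYP-D3(BJ)/def2-SVP, 5.5 eV, is larger than the gap from the HOMO of partner A to the LUMO of partner B at B3LYP-D3(BJ)/def2-SVP, 4.8 eV. What does a surrounding medium do? Going from the gas phase to the SMD (solvation model based on density) continuum model of acetonitrile at B3LYP-D3(BJ)/def2-SVP, in electronic energy, raises the barrier, counted from the separated molecules, by 1.6 kcal/mol. And the whole step, from the two molecules to the closed ring? The balance comes to a -57.1 kcal/mol reaction energy in electronic energy between the separate, relaxed molecules of the two sides at ωB97M-V/def2-TZVP//B3LYP-D3(BJ)/def2-SVP in the gas phase. How many stages does the path have? The path has a single stage.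

Now the look of the transition state. Bond orders are Wiberg bond orders in the IAO basis, at B3LYP-D3(BJ)/def2-SVP. For the two forming bonds you find a bond order of 0.41 for C9-C1 at the transition state and a bond order of 0.19 for O4-C6. The three bonds present from the start stand at a bond order of 1.29 for C9-S5, a bond order of 2.45 for C1-C6 and a bond order of 1.19 for O4-S5. In terms of progress, C9-C1 stands at 40% of its change in bond order, and O4-C6 stands at 18% of its change in bond order. The two forming bonds have made 29% of their change in bond order on average. The blind forecast that the transition state would be central does not hold: this is an early transition state.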